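Take the bonds that have to be broken and made in `COC(=O)[C:7]1=[C:3](C(C)=O)[C@H:5]2[CH:9]=[CH:6][C@@H:4]1[CH2:8][CH2:11]2>>COC(=O)[c:7]1[c:3](C(C)=O)[cH:5][cH:9][cH:6][cH:4]1.[CH2:8]=[CH2:11]`: C5-C11 and C4-C8 break, and C8-C11 rises to a double bond. The step drawn here, read from left to right, is a retro-Diels-Alder loss of an alkene from a bicyclooctadiene to an arene.

What is the reactant? You have a bicyclic skeleton with two bridgehead carbons, C4 and C5, each carrying one hydrogen. Three bridges of two carbons join them. One bridge is C3 and C7, joined by a double bond, with C3 bonded to C5 and C7 bonded to C4. Another is C9 and C6, also joined by a double bond, with C9 bonded to C5 and C6 bonded to C4. The remaining bridge is saturated: the two methylene carbons C11 and C8, with C11 bonded to C5 and C8 bonded to C4.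

What sits on these atoms? C3 bears the acetyl group, C7 the methyl ester group, and C9 and C6 one hydrogen each. Both groups stand on one bridge, on neighbouring carbons.

Which atoms leave? C8 and C11, with their hydrogens, depart as `C=C`. The other six carbons stay in the six-membered ring that runs C5, C3, C7, C4, C6, C9. What does that ring look like in the reactant? C3-C7 and C6-C9 are its double bonds, and C5-C3, C5-C9, C7-C4 and C4-C6 are its single bonds. In the product `COC(=O)[c:7]1[cH:4][cH:6][cH:9][cH:5][c:3]1C(C)=O` this ring is a benzene ring, with the acetyl and ester groups on adjacent ring carbons and one hydrogen on each of C5, C9, C6 and C4.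

Barriers from the reactant at its lowest located minimum, in electronic energy, in the gas phase, on geometries optimised at B3LYP-D3(BJ)/def2-SVP. This step's barrier reads 30.6 kcal/mol at B3LYP/def2-SVP and 28.9 kcal/mol at B3LYP-D3(BJ)/def2-SVP, a move by -1.7 kcal/mol. Eight of ten of the 78 steps of its class computed alike show a move between -1.5 kcal/mol and -0.8 kcal/mol, with a median of -1.0 kcal/mol: this step lies under the lower end of that span. What to allow for on a next step of this class computed alike: 0.5 kcal/mol around the barrier at B3LYP/def2-SVP with the class's median added, as in eight of ten or more of these steps. For this step the sum did not come within the allowance: 29.6 kcal/mol, 0.7 kcal/mol from its barrier at B3LYP-D3(BJ)/def2-SVP.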